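What can I read off this step from its structures, and what becomes of its barrier?

Start with the groups on the reacting atoms, as the drawing has them: `COC[C:5]#[N+:3][N-:4]/[CH:7]=[N:8]/C>>COC[c:5]1[n:8](C)[cH:7][n:4][n:3]1`. The step drawn here, read from left to right, is a ring closure of an N-imidoyl nitrile imine to a 4H-1,2,4-triazole.

The reactant is an open chain with five reacting atoms in a row: C5, N3, N4, C7 and N8. C5 carries a methoxymethyl group and stands in a triple bond to N3. N3 bears a formal positive charge and N4 a formal negative charge. C7 carries one hydrogen and is double-bonded to N8, and N8 carries a methyl group. C5 and N8 are the ends of the row, and the C5-N8 bond forms. In the Kekulé form of the product, C5-N3 drops to a double bond, C7-N8 drops to a single bond, and N4-C7 rises to a double bond. The product has no formal charges. Its ring is five-membered, with three nitrogens and two carbons.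

Each barrier stands above the reactant at its lowest located minimum; a solvent model enters by single points alone, on the geometries optimised in the gas phase; every barrier here is an electronic energy at B3LYP-D3(BJ)/def2-SVP. This step's barrier is 6.8 kcal/mol in the gas phase and 6.4 kcal/mol in a conductor-like polarizable continuum model of toluene; the shift with the change of medium is -0.4 kcal/mol. In the class as counted, 44 steps, the same change of medium shifts the barrier by +0.5 kcal/mol in the median, and by +0.2 kcal/mol to +0.8 kcal/mol in eight of ten; this step belongs to those counted and lies below that span. Should a further step of the class come up, its barrier in the gas phase plus 0.5 kcal/mol stands for the one in the conductor-like model of toluene, the margin being 0.3 kcal/mol, the span's greatest distance from the median; the margin speaks of the shift alone and leaves open whether the continuum model is right; the margin of this class is larger than half of its median shift (0.3 kcal/mol against 0.5 kcal/mol): in eight of ten counted steps the barrier shifts the same way, by +0.2 kcal/mol at one end and +0.8 kcal/mol at the other. This step's barrier by the rule is 6.8 kcal/mol plus 0.5 kcal/mol, which is 7.3 kcal/mol, beside 6.4 kcal/mol computed in the conductor-like model of toluene; the gap, 0.9 kcal/mol, lies outside the margin; without the 0.5 kcal/mol of the rule the gap is 0.4 kcal/mol, the smaller of the two: here the 0.5 kcal/mol takes the estimate further off.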